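The reactant `C[C:9]1=[C:3](N)[NH:7][NH:2][NH:1]1` is a ring of five atoms. Three of them are nitrogens in a row, N7, N2 and N1, each bearing a hydrogen. The other two are the carbons C3 and C9, joined by a double bond. C9 carries a methyl group and is bonded to N1. C3 carries an amino group and is bonded to N7. In the product `[H]/[N:1]=[C:9](C)/[C:3](N)=[NH+:7]\[NH-:2]` the ring is open. The bond N2-N1 breaks. N1-C9 rises to a double bond, and C3-C9 drops to a single bond. The chain as drawn ends in a negatively charged N2 next to a positively charged N7, which is doubly bonded to C3. The reacting atoms of the transition state form the same ring of five.

From the structures one would expect a costly step. The forecaster reasoned that the electrons of the breaking bond would stay on N2, and it reasoned that nothing around the molecule would support the separated charges. The amino group on C3 was expected to spread the positive charge and so to reduce the cost somewhat. The forecaster thought that the nitrogen-nitrogen bond would have to stretch a long way before the new double bonds could compensate. It reasoned that a product of high energy should give a late transition state. The forecaster argued that bond breaking and the shift of the double bonds would be coupled through the ring, so that the path should run in one stage.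

To follow the path, two conventions are needed. For the energies, energies are given in electronic energy at B3LYP-D3(BJ)/def2-SVP in the gas phase, unless something else is named, and a barrier is counted from the minimum at the reactant end of the path. For the bonds, the charges are IAO charges and the bond orders are of Wiberg's kind, in the IAO basis.

The quantity to watch in the ring is the distance between N2 and N1, along with the energy. At the top of the profile, at 46% of the stretch of the path in which the bonds change the electronic energy at B3LYP-D3(BJ)/def2-SVP in the gas phase is 22.7 kcal/mol above the minimum at the reactant end of the path, with N2-N1 at 1.98 Å (bond order 0.56). This point is the saddle point itself, for the transition state lies at 46% of the stretch of the path in which the bonds change. On the position: the blind forecast that the transition state would be late does not hold: judged by how far the bond changes have come, the transition state is central.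

Beyond the top the ring continues to open, and the same bond is the one to look at. On the product side, at 75% of the stretch of the path in which the bonds change the electronic energy at B3LYP-D3(BJ)/def2-SVP in the gas phase is 15.5 kcal/mol above the minimum at the reactant end of the path, with N2-N1 at 2.24 Å (bond order 0.26). On the course of the bond changes: the blind forecast that the path would run in one stage holds: along the path the bonds change in one stage.

The remaining question is how high the climb is. The calculation gives a barrier of 22.7 kcal/mol in electronic energy above the minimum at the reactant end of the path at B3LYP-D3(BJ)/def2-SVP in the gas phase. A single-point energy on the same geometries gives a barrier of 29.6 kcal/mol in electronic energy above the minimum at the reactant end of the path at ωB97M-V/def2-TZVP//B3LYP-D3(BJ)/def2-SVP in the gas phase. On the height: the blind forecast of 37.0 kcal/mol for the barrier in electronic energy above the minimum at the reactant end of the path at B3LYP-D3(BJ)/def2-SVP in the gas phase was 14.3 kcal/mol too high.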